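We start with what the forecaster saw: the drawn structures and the bonds that change, with no number from the calculation. On the board we have `C([C@](c1scc(C)n1)(O)[c:5]1[cH:7][c:4](ccc1)OCc1cc2c(cccc2)cc1)C.[CH3:6]>>s1cc(nc1[C@](O)(CC)[C:5]1=CC=C[C:4]([C@@H:7]1[CH3:6])OCc1cc2c(cccc2)cc1)C`. In kind, the step is an addition of a small carbon radical to a ring carbon of a six-membered aromatic ring.

C6 is the carbon of the methyl radical. C7 is the ring carbon bearing hydrogen between C4, which carries the ether oxygen, and C5, which carries the tertiary alcohol carbon. C7-C6 is the one new bond. In the drawn product C4-C7 and C5-C7 drop to single bonds, C7 holds its hydrogen and the methyl group, and the unpaired electron is drawn on C4.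

Now we walk through the forecaster's reasoning. The forecaster thought the methyl radical nearly neutral in polarity, so polar effects should be weak. It judged that the lone pair on the alkoxy oxygen should lower the barrier slightly. It thought the approach perpendicular to the ring would meet only a small penalty from the groups flanking C7. It assumed the tertiary alcohol group could rotate away. The forecaster concluded that these effects should largely cancel and that the electronic barrier should stay close to that of an unsubstituted ring. It reasoned that joining two molecules should add a cost in translational and rotational entropy. It expected soft new modes to offset part of that cost. The forecaster reasoned that a strong new sigma bond should make the transition state early. It pictured a long forming bond between C7 and C6 and a methyl carbon only beginning to pyramidalize.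

Now for the calculation: numbers mean gas-phase free energy (298 K, 1 atm, low modes treated after Grimme), measured from the separated molecules. The neural network potential OrbMol v2 supplied the structures and energies.

The addition of the methyl radical at C7 carries a 19.1 kcal/mol barrier. The blind guess of 17.0 kcal/mol for the barrier ended up 2.1 kcal/mol too low. The step as a whole comes with a reaction energy of -1.1 kcal/mol, between the separated, relaxed molecules of the two sides. The barrier comes from one initial conformer.

Turning to the geometry, the ring bonds at C7 show C4-C7 at 1.39 Å at the reactant end and a C5-C7 distance of 1.39 Å at the reactant end of the path. Next to these stand a C4-C7 distance of 1.42 Å at the saddle and a C5-C7 distance of 1.42 Å at the transition state. Then come a C4-C7 distance of 1.50 Å at the path's end and a C5-C7 distance of 1.50 Å at the product end of the path.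

The new bond measures a C7-C6 distance of 1.55 Å at the product end. Against that stands a C7-C6 distance of 2.15 Å at the saddle point. The forecast of 2.30 Å for C7-C6 came out 0.15 Å too long. The potential was built to copy ωB97M-V with def2-TZVPD. A shift fitted to DFT on related steps raised the energy of the separated reactants by four tenths of a kcal/mol.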